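`[CH2:2]=[CH:5][CH:1]=[CH2:4].C1CC1[CH:3]=[O:7]>>C1CC1[C@H:3]1[CH2:2][CH:5]=[CH:1][CH2:4][O:7]1`

`Br/[CH:2]=[CH:5]/[CH:1]=[CH2:4].C1CC1[CH:3]=[O:7]>>Br[C@@H:2]1[CH:5]=[CH:1][CH2:4][O:7][C@H:3]1C1CC1`

Each of the two reactions drawn here, read from left to right, is a hetero-Diels-Alder reaction of a diene with a heterodienophile.

One change separates the two: C2 carries a hydrogen in the hydrogen member and a bromine atom in the bromo member. That bromine sits directly on a reacting atom, the end carbon of the diene that gains a bond to the aldehyde carbon. Everything else is shared. The diene is a chain of four carbons in the order C2, C5, C1, C4, with one double bond at each end; the hydrogen member has plain butadiene, and the bromo member has butadiene with bromine on one end. The partner in both is the same aldehyde: C3 bears the cyclopropyl group and a double bond to O7. C2-C3 forms as a new bond, and C4-O7 forms as a new bond. No pair of atoms comes apart in the drawing. C2-C5 drops to a single bond, C1-C4 drops to a single bond, C3-O7 drops to a single bond, and C5-C1 rises to a double bond. The product ring has six atoms, five carbons and O7, with cyclopropyl on C3 beside the oxygen. In the bromo member's product, bromine remains on C2, the ring carbon next to C3, and both C2 and C3 are drawn as stereocentres. In the hydrogen member's product, C2 is a methylene and C3 is the one stereocentre.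

No structure is optimised anew for either level: the geometries are those of B3LYP-D3(BJ)/def2-SVP; either member's barrier starts from the separated molecules; two barriers that lie 1.0 kcal/mol or less apart count as too close to call; the numbers compared are electronic energies in the gas phase. The members are compared by their exo transition states, and the endo ones are left out. For the hydrogen member the barrier at B3LYP-D3(BJ)/def2-SVP is 25.4 kcal/mol, for the bromo member it is 22.6 kcal/mol, a gap of 2.8 kcal/mol with the bromo member as the lower. The barriers at B3LYP-D3(BJ)/def2-TZVP are 28.4 kcal/mol for the hydrogen member and 26.5 kcal/mol for the bromo member; the bromo member's is the lower by 1.9 kcal/mol. Between B3LYP-D3(BJ)/def2-SVP and B3LYP-D3(BJ)/def2-TZVP the two barriers move by +3.0 kcal/mol (the hydrogen member) and +3.9 kcal/mol (the bromo member); taken as the bromo member's barrier less the hydrogen member's, the gap is -2.8 kcal/mol at B3LYP-D3(BJ)/def2-SVP and -1.9 kcal/mol at B3LYP-D3(BJ)/def2-TZVP, a move of 0.9 kcal/mol. With 509 pairs of 516 reactions of this class counted, the sizes of the moves have these medians: 3.8 kcal/mol for a barrier, 0.3 kcal/mol for a gap; for eight of ten gaps the move is 0.9 kcal/mol or less; of the 357 pairs whose gap is called at B3LYP-D3(BJ)/def2-SVP, the order is kept at B3LYP-D3(BJ)/def2-TZVP by 334, turned round by 1 and too close to call for 22; the count holds this pair too. For a further pair of this class, the gap at B3LYP-D3(BJ)/def2-SVP carries over to B3LYP-D3(BJ)/def2-TZVP as it is, within 0.9 kcal/mol in eight cases of ten; against a gap's 0.3 kcal/mol, a barrier's own median move is 3.8 kcal/mol: twice as much or more; these numbers are on the change of level alone, not on how true either level is. This pair's own move of the gap, 0.9 kcal/mol, lies within the 0.9 kcal/mol of eight in ten; the pair's order holds: the bromo member has the lower barrier at B3LYP-D3(BJ)/def2-SVP and at B3LYP-D3(BJ)/def2-TZVP.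

How often such an estimate holds was counted on some computed cases of the class; for further cases it may hold less often.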